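A trimethylsilyl group sits on the methylene carbon next to a ketone carbonyl in the reaction as drawn, `COCC[C:9](=[O:8])[CH2:1][Si:5](C)(C)C>>COCC[C:9]([O:8][Si:5](C)(C)C)=[CH2:1]`. The step drawn here, read from left to right, is a 1,3-shift of a silyl group from carbon to oxygen. In the reactant, C9 is the carbonyl carbon: it holds O8 by a double bond and C1 by a single bond, and its third substituent is a chain of two methylene groups that ends in a methoxy group. C1 is a methylene carbon with two hydrogens, joined to C9 on one side and to Si5 on the other. Si5 bears three methyl groups besides C1, which places four carbons around silicon. O8 is bonded to C9 alone and carries no further group. Si5 and O8 share no bond in the reactant, and the connection between them in the drawing runs through C1 and C9. Neither side of the reaction has a ring or a formal charge, and the two structures are isomers. All the changes lie among these four atoms. Si5-O8 forms and Si5-C1 breaks. C1-C9 rises to a double bond, and C9-O8 drops to a single bond. The product is a silyl enol ether, new in it are the oxygen-silicon bond and a carbon-carbon double bond that ends in a methylene group. C1 now bears its two hydrogens and C9 alone, O8 links C9 to Si5, and silicon bears three methyl groups and one oxygen. The methoxy-bearing chain on C9 keeps all of its bonds.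

The geometries come from B3LYP-D3(BJ)/def2-SVP; the barriers, electronic energies in the gas phase, count from the reactant at its lowest located minimum. This step's barrier reads 39.5 kcal/mol at B3LYP-D3(BJ)/def2-SVP and 35.0 kcal/mol at ωB97M-V/def2-TZVP, a move by -4.5 kcal/mol. In its class, 83 steps computed alike, the same change comes to -3.5 kcal/mol in the median and to between -4.1 kcal/mol and -2.8 kcal/mol in eight of ten: this step lies under the lower end of that span. Add the class's median to a barrier at B3LYP-D3(BJ)/def2-SVP: in eight of ten or more of these steps the sum lay within 0.7 kcal/mol of the barrier at ωB97M-V/def2-TZVP; on a next step of the class allow for as much. For this step the sum did not come within the allowance: 36.0 kcal/mol, 1.0 kcal/mol from its barrier at ωB97M-V/def2-TZVP; with nothing added the two barriers lie 4.5 kcal/mol apart; this step is itself among the 83 steps counted.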